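Note to self: read the drawn structures first. In `C[B:1](C)[O:8][CH:7]=[CH2:4]`, B1 carries two methyl groups and O8, and O8 sits on C7, which holds one hydrogen and is double-bonded to the methylene end C4. In `CC[CH:5]=[O:9]`, C5 carries an ethyl group and one hydrogen and is double-bonded to O9. The product side is `CC[C@H:5]([CH2:4][CH:7]=[O:8])[O:9][B:1](C)C`: C5 now holds C4 and O9, C7 is an aldehyde carbon with O8, and O9 holds B1 with its two methyl groups.

Reading across, C4-C5 forms, B1-O9 forms and O8-B1 breaks. C7-O8 rises to a double bond, C4-C7 drops to a single bond, and O9-C5 drops to a single bond. As drawn, from left to right, this step is an aldol addition of a boron enolate to an aldehyde over a ring of six in which boron passes from the enolate's oxygen to the aldehyde's. The six reacting atoms B1, O8, C7, C4, C5 and O9 form a chair at the saddle point.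

The forecaster reasoned that O9 coming onto boron would lower the barrier. It thought the unsubstituted end C4 would be open and rich in electrons through the oxygen lone pair. The forecaster judged that the methyl groups on boron would be too small to matter, and that the ethyl group would blunt the electrophile only slightly. The forecaster reasoned that the step would swap a weaker pi bond for strong single bonds, and that the boron-oxygen bond would simply pass across. That should make the step clearly downhill.

How high is the saddle point? Energies are given in electronic energy at ωB97M-V/def2-TZVP//B3LYP-D3(BJ)/def2-SVP in the gas phase, unless something else is named, and a barrier is counted from the separated molecules. The calculation finds a barrier of 3.6 kcal/mol in electronic energy above the separated molecules at ωB97M-V/def2-TZVP//B3LYP-D3(BJ)/def2-SVP in the gas phase. The blind forecast of 12.0 kcal/mol for the barrier in electronic energy above the separated molecules at ωB97M-V/def2-TZVP//B3LYP-D3(BJ)/def2-SVP in the gas phase was 8.4 kcal/mol too high.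

Now through the kinds of energy, one at a time. With zero-point energy included, the step shows a barrier of 6.4 kcal/mol in electronic energy with zero-point energy above the separated molecules at ωB97M-V/def2-TZVP//B3LYP-D3(BJ)/def2-SVP in the gas phase. In enthalpy it has a barrier of 5.0 kcal/mol in enthalpy above the separated molecules at ωB97M-V/def2-TZVP//B3LYP-D3(BJ)/def2-SVP in the gas phase. The harmonic free energy shows a barrier of 20.8 kcal/mol in free energy (harmonic, 1 atm) above the separated molecules at ωB97M-V/def2-TZVP//B3LYP-D3(BJ)/def2-SVP in the gas phase.

The treatment of low modes after Grimme places each vibration's entropy between that of a harmonic oscillator and that of a free rotor, the softer vibrations closer to the rotor, while zero-point energy and enthalpy stay harmonic. Under that treatment the step has a barrier of 20.8 kcal/mol in free energy (low modes after Grimme, 1 atm) above the separated molecules at ωB97M-V/def2-TZVP//B3LYP-D3(BJ)/def2-SVP in the gas phase.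

Last comes the standard state. The harmonic treatment there gives a barrier of 19.0 kcal/mol in free energy (harmonic, 1 M) above the separated molecules at ωB97M-V/def2-TZVP//B3LYP-D3(BJ)/def2-SVP in the gas phase. The low-mode treatment there comes to a barrier of 18.9 kcal/mol in free energy (low modes after Grimme, 1 M) above the separated molecules at ωB97M-V/def2-TZVP//B3LYP-D3(BJ)/def2-SVP in the gas phase.

Where does the step lead? The path ends with a -21.9 kcal/mol reaction energy in electronic energy between the minima at the two ends of the path at ωB97M-V/def2-TZVP//B3LYP-D3(BJ)/def2-SVP in the gas phase. The same minima show a -21.2 kcal/mol reaction energy in electronic energy between the minima at the two ends of the path at B3LYP-D3(BJ)/def2-SVP in the gas phase. The separate molecules show a -25.8 kcal/mol reaction energy in electronic energy between the separate, relaxed molecules of the two sides at ωB97M-V/def2-TZVP//B3LYP-D3(BJ)/def2-SVP in the gas phase. The blind forecast of -22.0 kcal/mol for the reaction energy in electronic energy between the separate, relaxed molecules of the two sides at ωB97M-V/def2-TZVP//B3LYP-D3(BJ)/def2-SVP in the gas phase was 3.8 kcal/mol too high.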